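`C#[C:2][O:4][C:5](=O)[NH:3]N`

Four atoms carry the whole change in this step: C2, O4, C5 and N3, which form a ring of four atoms at the saddle point. In the reactant `C#[C:2][O:4][C:5](=O)[NH:3]N` the alkynyl carbon C2 is bound to O4, O4 to the carbonyl carbon C5, and C5 to N3, the nitrogen that bears a hydrogen and the terminal amino group. The products are `O=[C:5]=[O:4]` and `C#[C:2][NH:3]N`. Reading from one side to the other, N3-C2 forms, O4-C2 breaks and N3-C5 breaks, while C5-O4 rises to a double bond. The ethynyl group thus passes from oxygen to nitrogen, and carbon dioxide leaves.

The drawn structures say which bonds change; they are silent on the cost. How high is the barrier of such a four-atom exchange, and how does the number depend on the level at which it is evaluated? A convention is needed here: the level is B3LYP-D3(BJ)/def2-SVP in the gas phase and the energies are given in electronic energy, unless something else is named; a barrier is counted from the minimum at the reactant end of the path. The saddle point and the minima on both sides were optimised at that level alone, and every other level enters as a single point on those structures.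

The shifts come before the absolute values. Keeping the basis set and leaving out the dispersion correction is the nearest change: going from B3LYP-D3(BJ)/def2-SVP to B3LYP/def2-SVP//B3LYP-D3(BJ)/def2-SVP, in electronic energy in the gas phase, moves the barrier, counted from the minimum at the reactant end of the path, by 0.3 kcal/mol, which counts as about the same. The next level changes both the method and the basis set: going from B3LYP-D3(BJ)/def2-SVP to M06-2X/def2-TZVP//B3LYP-D3(BJ)/def2-SVP, in electronic energy in the gas phase, moves the barrier, counted from the minimum at the reactant end of the path, by 0.9 kcal/mol, which counts as about the same. The remaining level shares that basis set, and going from B3LYP-D3(BJ)/def2-SVP to ωB97M-V/def2-TZVP//B3LYP-D3(BJ)/def2-SVP, in electronic energy in the gas phase, lowers the barrier, counted from the minimum at the reactant end of the path, by 2.8 kcal/mol.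

What this case shows is confined to these four levels and this one saddle point; which value is to be trusted stays open. For the barriers themselves, the barrier in electronic energy above the minimum at the reactant end of the path in the gas phase, always with the saddle point and the minima on both sides as optimised at B3LYP-D3(BJ)/def2-SVP, comes to 49.2 kcal/mol at B3LYP-D3(BJ)/def2-SVP, 49.5 kcal/mol at B3LYP/def2-SVP, 50.1 kcal/mol at M06-2X/def2-TZVP and 46.3 kcal/mol at ωB97M-V/def2-TZVP.

The other quantity of the step is the energy between the two ends of the path, taken in the same order of levels. At the geometry's own level the calculation finds a -18.5 kcal/mol reaction energy in electronic energy between the minima at the two ends of the path at B3LYP-D3(BJ)/def2-SVP in the gas phase. Next comes a -19.2 kcal/mol reaction energy in electronic energy between the minima at the two ends of the path at B3LYP/def2-SVP//B3LYP-D3(BJ)/def2-SVP in the gas phase. The third entry is a -19.1 kcal/mol reaction energy in electronic energy between the minima at the two ends of the path at M06-2X/def2-TZVP//B3LYP-D3(BJ)/def2-SVP in the gas phase. The series closes with a -20.8 kcal/mol reaction energy in electronic energy between the minima at the two ends of the path at ωB97M-V/def2-TZVP//B3LYP-D3(BJ)/def2-SVP in the gas phase.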